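In `CC(C)/[CH:6]=[S+:8]/[O-:3].COC(=O)C[C:2]#[C:5]C>>COC(=O)C[C:2]1=[C:5](C)[C@H:6](C(C)C)[S:8][O:3]1`, which bonds have to change, and how high is the barrier?

Start with the bonds. Two have to be made: C6-C5 and O3-C2. Neither exists in the starting molecules, and both stand in the product. Two others change in the same step: C6-S8 drops to a single bond, and C5-C2 drops to a double bond.

Now look at where those atoms sit. One molecule, `CC(C)/[CH:6]=[S+:8]/[O-:3]`, offers a chain of three reacting atoms: C6, S8 and O3. C6 carries the isopropyl group and one hydrogen, and it is drawn with a double bond to S8. S8 bears a formal plus charge and O3 a formal minus charge. The other molecule, `C[C:5]#[C:2]CC(=O)OC`, is an alkyne whose triple bond joins C2 and C5. C5 carries a methyl group, and C2 carries a methylene that leads on to the ester group.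

The two ends of the chain, C6 and O3, are the atoms that take up the two alkyne carbons. The product as drawn tells us the pairing: C6 goes to C5, and O3 goes to C2. S8 stays bonded to both C6 and O3, so the chain closes into a ring.

Count that ring in the product: O3, C2, C5, C6 and S8 make five atoms, with one double bond, between C2 and C5. Both formal charges are gone from the drawing, and S8 now has two single bonds. C6 is now a stereocentre, bearing its hydrogen and the isopropyl group. The methyl group stays on C5, and the methylene with its ester group stays on C2.

The step runs through one saddle point, and there the reacting atoms form a ring of five atoms. How high is that saddle point?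

Energies are electronic, at B3LYP-D3(BJ)/def2-SVP; the barrier is counted from the complex of the two partners; each number in a solvent rests on single points at the gas-phase geometries and is set against the gas phase; 0.5 kcal/mol or less counts as about the same.

For the step itself, the calculation gives a barrier of 21.6 kcal/mol in the gas phase.

With the conductor-like model, acetonitrile raises the barrier by 1.3 kcal/mol; toluene raises it by 0.7 kcal/mol.

With SMD, acetonitrile raises the barrier by 1.3 kcal/mol; toluene raises it by 0.5 kcal/mol: the second counts as about the same as in the gas phase.

The conductor-like model and SMD lie within 0.5 kcal/mol of each other in the barrier, for each solvent.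

Charges are IAO charges.

The labelled atoms are C6, S8 and O3 in `CC(C)/[CH:6]=[S+:8]/[O-:3]` and C2 and C5 in `C[C:5]#[C:2]CC(=O)OC`, as drawn: C6-C5 and O3-C2 form, C6-S8 drops to a single bond, C5-C2 drops to a double bond, and S8-O3 is drawn single on both sides.

The labelled atoms bear 0.39 e less charge, whatever its sign, at the transition state than at the reactant end of the path.

In every 100 steps computed alike whose labelled atoms bear over 0.10 e less charge, signs aside, at the transition state, acetonitrile in the conductor-like model lowers the barrier in 31, raises it in 34 and leaves it about the same in 35: this step belongs to the 34 with the higher barrier; in SMD acetonitrile raises this step's barrier.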